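`C/[N:5]=[C:1](\c1ccco1)[O:4][c:8]1ccccc1`

The bonds to be made and broken, C8-N5 and C8-O4, stand in the step as drawn, `C/[N:5]=[C:1](\c1ccco1)[O:4][c:8]1ccccc1>>C[N:5]([C:1](c1ccco1)=[O:4])[c:8]1ccccc1`. The step drawn here, read from left to right, is a Chapman rearrangement.

The molecule on the reactant side, `C/[N:5]=[C:1](/[O:4][c:8]1ccccc1)c1ccco1`, is an aryl imidate. Its central carbon C1 is joined to N5 by a double bond and to O4 by a single bond, and O4 carries a phenyl group through the ring carbon C8. The molecule on the product side, `CN(C(=O)c1ccco1)c1ccccc1`, is a tertiary amide and an isomer of the reactant. Each side holds one molecule, and neither molecule carries a formal charge.

C8 is the atom at which the new bond and the lost bond meet: C8-O4 breaks, and C8-N5 forms. O4 and N5 are both attached to C1, so C8 exchanges one neighbour of C1 for the other. At C1 the bond orders of the drawing change as well: C1-N5 drops to a single bond, and O4-C1 rises to a double bond, which makes O4 the carbonyl oxygen of the amide. N5 bears a methyl group, and in the product its three carbon neighbours are that methyl carbon, C1 and C8. C1 bears a furan ring, attached through the ring carbon adjacent to the ring oxygen.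

Energies, geometries and harmonic frequencies alike come from B3LYP-D3(BJ)/def2-SVP, gas phase; the class is one in which one molecule becomes another; each reaction energy is the difference between the reactant and the product, each at its lowest located minimum: what the product side has, less what the reactant side has; 298.15 K, every species an ideal gas at 1 atm. A correction of +1.0 kcal/mol leads from this step's reaction energy of -20.6 kcal/mol in electronic energy to -19.6 kcal/mol in free energy. By itself the entropy term is +0.5 kcal/mol: no molecule is gained or lost, so little free motion is traded for vibration or back; beside the entropy term stands +0.5 kcal/mol of zero-point energy and thermal enthalpy. Leaving the class aside and counting all 14,077 computed steps in which one molecule becomes another, none larger than 26 non-hydrogen atoms, the correction has a median of 0.0 kcal/mol, and four in five lie between -1.7 kcal/mol and +2.8 kcal/mol; for any such step of a class not counted here the electronic reaction energy stands as the estimate; margin 2.8 kcal/mol. For the 151 steps counted in this class alone the correction has a median of +1.0 kcal/mol and spans +0.4 kcal/mol to +1.9 kcal/mol in four cases of five; this step lies inside that range. For a further step of the class: add 1.0 kcal/mol to its electronic reaction energy to obtain the one in free energy; margin 0.9 kcal/mol (how far that range reaches from its median); it is the correction's spread that the margin measures: how accurate the reaction energy is at this level is another matter. On this step the coarser rule adds nothing: -20.6 kcal/mol against -19.6 kcal/mol computed, 1.0 kcal/mol apart, inside the coarser rule's margin of 2.8 kcal/mol. The class's rule on this step: -20.6 kcal/mol plus 1.0 kcal/mol gives -19.6 kcal/mol, which is the computed value to the tenth; here the class's rule comes nearer.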